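What happens to the bonds in `c1ccc([C:4]2=[CH:7][C@H:3]3O[C@@H:8]2[CH:9]=[CH:1]3)nc1>>o1[cH:8][cH:9][cH:1][cH:3]1.c1ccc([C:4]#[CH:7])nc1`, and what barrier does the step carry? C4 bears a pyridine ring, attached through the ring carbon next to the ring nitrogen, and is joined by a double bond to C7, which bears one hydrogen. C3 and C8 each bear one hydrogen and share the bridging oxygen; C3 is bonded to C7, and C8 to C4. The third bridge of the bicyclic skeleton is the pair C9 and C1, joined by a double bond, with C9 on C8 and C1 on C3. As drawn, from left to right, this step is a retro-Diels-Alder loss of an alkyne from a 7-oxanorbornadiene to a furan. Two bonds break: C8-C4 breaks and C3-C7 breaks. C7-C4 rises to a triple bond, which gives the alkyne `[CH:7]#[C:4]c1ccccn1`, its C7 bearing one hydrogen and its C4 the pyridine ring. C8-C9 rises to a double bond, C1-C3 rises to a double bond, and C9-C1 drops to a single bond. The furan `[cH:1]1[cH:9][cH:8]o[cH:3]1` has C8 and C3 as the two carbons on its oxygen, each bearing one hydrogen. B3LYP-D3(BJ)/def2-SVP for energies, geometries and harmonic frequencies alike, an ideal gas at 298.15 K and 1 atm; in this class one molecule passes through the saddle point, and barriers count from the reactant at its lowest located minimum. From electronic to Gibbs free energy a barrier adds three changes: zero-point energy, thermal enthalpy, and entropy times minus the temperature. For this step the calculation gives 35.9 kcal/mol in electronic energy and 32.4 kcal/mol in free energy: its correction is -3.5 kcal/mol. By itself the entropy term is -1.4 kcal/mol: on one molecule's way to the saddle point, translation and nearly all rotation stay as they were. Among 222 steps of this class the correction runs from -4.3 kcal/mol to -3.0 kcal/mol in four cases of five, with -3.8 kcal/mol as its median; the step told here lies inside that range. With 3.8 kcal/mol taken off, the electronic barrier met the barrier in free energy within 0.8 kcal/mol in at least four of five counted steps; the same serves for a further step of the class. 35.9 kcal/mol less 3.8 kcal/mol leaves 32.1 kcal/mol; computed: 32.4 kcal/mol; the gap, 0.3 kcal/mol, lies inside the margin.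

How often such an estimate holds was counted on some computed cases of the class; for further cases it may hold less often.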